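The groups on and next to the reacting atoms can be read off the drawing: `N#Cc1cccc([N+:2]([CH-:3][CH:7]=[CH2:1])=[CH2:9])c1>>N#Cc1cccc([N:2]2[CH:3]=[CH:7][CH2:1][CH2:9]2)c1`. The step drawn here, read from left to right, is a 1,5-electrocyclisation of a C-vinyl azomethine ylide. The reactant is neutral overall and carries two formal charges, plus on N2 and minus on C3. N2 has three neighbours: an aryl ring, C3 and C9. The aryl ring is a phenyl ring with a cyano group meta to N2. C9 is a bare methylene end, double-bonded to N2, with two hydrogens and no other group. C3 bears one hydrogen and the vinyl group. The inner carbon of that vinyl group is C7, with one hydrogen, and its outer carbon is C1, another methylene end, double-bonded to C7. The chain therefore runs C9, N2, C3, C7, C1: five atoms in a row, with a methylene carbon at each end. The two ends, C9 and C1, are unbonded in the reactant. Joining them is the one bond-forming event of the step: C9-C1 is the new bond. No bond breaks. Three bonds change order as drawn: N2-C9 drops to a single bond, C7-C1 drops to a single bond, and C3-C7 rises to a double bond. No bond of the aryl ring or the cyano group changes. The product's new feature is a five-membered ring closed by C9-C1, with both formal charges gone: N2, still bearing the aryl ring, is neutral, C1 and C9 are ring methylene carbons, and C3 and C7 each keep one hydrogen. Gas phase, electronic energies, barriers from the reactant at its lowest located minimum; the geometries come from B3LYP-D3(BJ)/def2-SVP. This step's barrier reads 8.6 kcal/mol at M06-2X/def2-TZVP and 7.0 kcal/mol at ωB97M-V/def2-TZVP, a move by -1.6 kcal/mol. Its class, 93 steps computed alike, has a median of -1.6 kcal/mol for that change, with eight of ten from -2.4 kcal/mol to -1.4 kcal/mol: this step lies inside that span. For a next step of this class computed alike: add the class's median to the barrier at M06-2X/def2-TZVP and allow for 0.8 kcal/mol: in eight of ten or more of these steps the sum lay that near the barrier at ωB97M-V/def2-TZVP. For this step the sum is 7.0 kcal/mol and the barrier at ωB97M-V/def2-TZVP 7.0 kcal/mol: 0.0 kcal/mol apart, within the allowance; with nothing added the two barriers lie 1.6 kcal/mol apart; this step is itself among the 93 steps counted.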